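The question is which bonds change in the step `CC(=O)[N-:8][N+:4](C)=[CH2:1].CO[C:5]#[CH:3]>>CO[C:5]1=[CH:3][N:8](C(C)=O)[N:4](C)[CH2:1]1`, and how high its barrier stands.

The answer starts at the groups on the reacting atoms. In `CC(=O)[N-:8][N+:4](C)=[CH2:1]` the atoms C1, N4 and N8 form a three-atom chain. C1 is an unsubstituted methylene end, double-bonded to N4. N4 bears a methyl group and the formal positive charge. N8 bears an acetyl group and the formal negative charge, and the carbonyl carbon of that group is bonded directly to N8. In `CO[C:5]#[CH:3]` the two reacting atoms are the carbons of the triple bond: C5 carries the methoxy group through its oxygen, and C3 carries one hydrogen. The chain has its two ends at C1 and N8, and the triple bond has its two ends at C5 and C3, so each molecule presents two ends to the other.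

The product as drawn settles how these ends pair: C1 is joined to the methoxy-bearing C5, and N8 to the hydrogen-bearing C3. Two bonds form, C1-C5 and N8-C3, in the same step. The product `CO[C:5]1=[CH:3][N:8](C(C)=O)[N:4](C)[CH2:1]1` is a five-membered ring. Going round it from the methylene carbon, the atoms are C1, N4, N8, C3 and C5, and C5 is bonded back to C1. Every substituent stays where it stood: the methyl group on N4, the acetyl group on N8, the methoxy group on C5, the hydrogen on C3 and two hydrogens on C1. The nitrogen-nitrogen bond is a single bond on both sides of the arrow. C1-N4 drops to a single bond, and C5-C3 drops to a double bond, the one double bond of the ring. Both nitrogens of the product are neutral as drawn, each with three single bonds.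

No structure was relaxed in a solvent: each number there rests on single points at the gas-phase geometries and is set against the gas phase; energies are electronic, at B3LYP-D3(BJ)/def2-SVP, the barrier counted from the complex of the two partners; 0.5 kcal/mol or less counts as about the same. For this ring closure the calculation finds a barrier of 10.7 kcal/mol in the gas phase. For acetonitrile, the conductor-like model raises the barrier by 2.1 kcal/mol; SMD raises it by 1.4 kcal/mol. For toluene, the conductor-like model raises the barrier by 1.1 kcal/mol; SMD raises it by 0.5 kcal/mol: the second counts as about the same as in the gas phase. Acetonitrile leaves the barrier 1.0 kcal/mol above where toluene leaves it, both in the conductor-like model. By charge is meant the IAO charge. The labelled atoms are the methylene carbon C1, the nitrogens N4 and N8 and the two alkyne carbons C3 and C5, where C1-C5 and N8-C3 form, C1-N4 drops to a single bond and C5-C3 drops to a double bond. The labelled atoms bear 0.21 e less charge, whatever its sign, at the transition state than at the reactant end of the path. In every 100 steps computed alike whose labelled atoms bear over 0.10 e less charge, signs aside, at the transition state, acetonitrile in the conductor-like model lowers the barrier in 31, raises it in 33 and leaves it about the same in 36: this step belongs to the 33 with the higher barrier; in SMD acetonitrile raises this step's barrier.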